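Student: What number is meant when people quote the barrier of this step, and how far can it move?

Tutor: Take the drawing: `Cl/[CH:6]=[CH:2]/[CH:8]=[CH2:7].O=C[C:1](F)=[CH2:5]>>O=C[C@@:1]1(F)[CH2:7][CH:8]=[CH:2][C@@H:6](Cl)[CH2:5]1`. In `[CH2:7]=[CH:8]/[CH:2]=[CH:6]/Cl`, chlorine sits on C6 at one end of a chain of four carbons, and the other end, C7, is a bare methylene. In `[CH2:5]=[C:1](F)C=O`, C1 carries both fluorine and a formyl group, and C5 is a methylene end. The new bonds are C7-C1 and C6-C5, which close a ring of six atoms. C8-C2 rises to a double bond, while C7-C8, C2-C6 and C1-C5 each drop to a single bond. The step drawn here, read from left to right, is a Diels-Alder reaction.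

Before any calculation, the structures invite a forecast. The forecaster reasoned that the chlorine on C6 would slow the step somewhat. It thought the fluorine on C1 would add a cost at the forming quaternary centre. The forecaster expected a barrier somewhat above that of the unsubstituted pair. The forecaster reasoned that turning two pi bonds into two sigma bonds should make the step run downhill. It expected both halogens and the lost conjugation of the aldehyde to temper the release slightly.

Now to your question. One saddle point can carry several correct numbers, so we begin with a convention: the setting, unless another is named: electronic energy, ωB97M-V/def2-TZVP//B3LYP-D3(BJ)/def2-SVP, the gas phase, with a barrier measured from the separated molecules. The saddle point carries a barrier of 18.0 kcal/mol above the separated molecules, in electronic energy at ωB97M-V/def2-TZVP//B3LYP-D3(BJ)/def2-SVP in the gas phase. The blind forecast of 20.0 kcal/mol for the barrier in electronic energy above the separated molecules at ωB97M-V/def2-TZVP//B3LYP-D3(BJ)/def2-SVP in the gas phase was 2.0 kcal/mol too high, which counts as a hit.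

Next, the starting point of the count. The two partners also form a complex, and that minimum offers a second zero. From there the same saddle point carries a barrier of 20.1 kcal/mol above the complex of the two partners, in electronic energy at ωB97M-V/def2-TZVP//B3LYP-D3(BJ)/def2-SVP in the gas phase. How far apart do the two zeros lie? Counted from the complex of the two partners the barrier in electronic energy at B3LYP-D3(BJ)/def2-SVP in the gas phase is 3.6 kcal/mol higher than counted from the separated molecules. One caution: in a basis of this size each partner borrows the other's basis functions once the two are close, which lowers the complex and the transition state by a few kcal/mol against the separated molecules (basis-set superposition).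

Now keep the geometries and change the method. With the saddle point and the minima on both sides kept as optimised at B3LYP-D3(BJ)/def2-SVP, the barrier in electronic energy above the separated molecules in the gas phase comes to 10.7 kcal/mol at B3LYP-D3(BJ)/def2-SVP, 10.5 kcal/mol at B3LYP-D3(BJ)/6-31G(d), 14.5 kcal/mol at B3LYP-D3(BJ)/def2-TZVP, 15.6 kcal/mol at ωB97X-D/def2-SVP and 18.0 kcal/mol at ωB97M-V/def2-TZVP. Take the shifts one at a time. Set against B3LYP-D3(BJ)/def2-SVP, B3LYP-D3(BJ)/6-31G(d)//B3LYP-D3(BJ)/def2-SVP moves the barrier, counted from the separated molecules, by 0.2 kcal/mol: the two values count as about the same; both barriers are in electronic energy in the gas phase. Next, set against B3LYP-D3(BJ)/def2-SVP, B3LYP-D3(BJ)/def2-TZVP//B3LYP-D3(BJ)/def2-SVP raises the barrier, counted from the separated molecules, by 3.8 kcal/mol; both barriers are in electronic energy in the gas phase. Then, set against B3LYP-D3(BJ)/def2-SVP, ωB97X-D/def2-SVP//B3LYP-D3(BJ)/def2-SVP raises the barrier, counted from the separated molecules, by 4.9 kcal/mol; both barriers are in electronic energy in the gas phase.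

The medium comes at the end of this tour, with four continuum models in turn. The barrier, counted from the separated molecules, moves by 0.5 kcal/mol on the way from the gas phase into a conductor-like polarizable continuum model of acetonitrile, at B3LYP-D3(BJ)/def2-SVP, in electronic energy: the two values count as about the same. Next, the barrier, counted from the separated molecules, falls by 1.3 kcal/mol on the way from the gas phase into the SMD (solvation model based on density) continuum model of acetonitrile, at B3LYP-D3(BJ)/def2-SVP, in electronic energy. Then, the barrier, counted from the separated molecules, moves by 0.2 kcal/mol on the way from the gas phase into a conductor-like polarizable continuum model of toluene, at B3LYP-D3(BJ)/def2-SVP, in electronic energy: the two values count as about the same. Finally, the barrier, counted from the separated molecules, moves by 0.7 kcal/mol on the way from the gas phase into the SMD (solvation model based on density) continuum model of toluene, at B3LYP-D3(BJ)/def2-SVP, in electronic energy: the two values count as about the same.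

That leaves the place where the step leads. The step has a -49.4 kcal/mol reaction energy between the separate, relaxed molecules of the two sides, in electronic energy at ωB97M-V/def2-TZVP//B3LYP-D3(BJ)/def2-SVP in the gas phase. The blind forecast of -38.0 kcal/mol for the reaction energy in electronic energy between the separate, relaxed molecules of the two sides at ωB97M-V/def2-TZVP//B3LYP-D3(BJ)/def2-SVP in the gas phase was 11.4 kcal/mol too high. The path has a -47.3 kcal/mol reaction energy between the minima at the two ends of the path, in electronic energy at ωB97M-V/def2-TZVP//B3LYP-D3(BJ)/def2-SVP in the gas phase. The calculation gives a -42.8 kcal/mol reaction energy between the minima at the two ends of the path, in electronic energy at B3LYP-D3(BJ)/def2-SVP in the gas phase.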